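`O=C1CC[N+:3](=[CH2:2])[N-:4]1.FC(F)(F)C[C:5]#[CH:9]`

Two bonds have to be made, C2-C9 and N4-C5, and the drawn double bond C2-N3 drops to a single bond: `O=C1CC[N+:3](=[CH2:2])[N-:4]1.FC(F)(F)C[C:5]#[CH:9]>>O=C1CC[N:3]2[CH2:2][CH:9]=[C:5](CC(F)(F)F)[N:4]12`. The step drawn here, read from left to right, is a 1,3-dipolar cycloaddition of an azomethine imine to an alkyne.

Take the left-hand molecule: a five-membered ring that holds a carbonyl group and two methylene carbons beside its two nitrogens. N3 carries the plus charge and reaches out of the ring to the methylene end, C2. N4 carries the minus charge and sits next to the carbonyl carbon. The alkyne has two different ends. C9 is the end with the hydrogen. C5 bears a methylene group, and that methylene carries the trifluoromethyl group. C9-C5 is drawn triple on the left and double on the right. Read off the labels, C2 pairs with C9 and N4 pairs with C5. The product holds two five-membered rings. These rings share N3 and N4, and the new ring runs through N3, C2, C9, C5 and N4. The trifluoromethyl side chain ends up on C5, next to N4, and the hydrogen stays on C9, which now sits next to C2. The drawing leaves open how much energy all this costs, and in what order the new bonds come.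

To put numbers on it, here the level is B3LYP-D3(BJ)/def2-SVP in the gas phase, energies are told in electronic energy and a barrier is measured from the complex of the two partners, save where something else is named. For the bonds, by bond order is meant the Wiberg bond order in the IAO basis, by charge the IAO charge. The atoms to watch on the climb are C2 with C9 and N4 with C5, and in the calculation once 25% of the stretch of the path in which the bonds change lies behind, the electronic energy at B3LYP-D3(BJ)/def2-SVP in the gas phase has come to 11.4 kcal/mol above the complex of the two partners; C2-C9 measures 2.26 Å (bond order 0.26), N4-C5 measures 2.43 Å (0.16).

How high is the top of the climb? The calculation finds a barrier of 12.0 kcal/mol at B3LYP-D3(BJ)/def2-SVP in the gas phase, in electronic energy, above the complex of the two partners. Beside it stands a barrier of 15.2 kcal/mol at ωB97M-V/def2-TZVP//B3LYP-D3(BJ)/def2-SVP in the gas phase, in electronic energy, above the complex of the two partners.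

Where does the transition state lie? 32% of the stretch of the path in which the bonds change lies before the transition state. For the two forming bonds, early or late is judged here by the bond orders: on average the two forming bonds have come 27% of their way at the transition state (early under 40%, late over 60%), which makes it early; the place on the way, in per cent of the stretch, is a second measure.

Do C2-C9 and N4-C5 change together or one after the other? Along the path N4-C5 lags behind C2-C9. Along the way, C2-C9 has made half of its change by 41% of the stretch of the path in which the bonds change, and N4-C5 has made half of its change by 62% of that stretch. Along the path the bonds change in one stage.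

Turn once more to C2-C9 and N4-C5, where the computed path has it that once 97% of the stretch of the path in which the bonds change lies behind, the electronic energy at B3LYP-D3(BJ)/def2-SVP in the gas phase has come to 39.4 kcal/mol below the complex of the two partners; C2-C9 measures 1.53 Å (bond order 1.00), N4-C5 measures 1.54 Å (0.96). At 97% of that stretch the path is not yet at its end: the energy there lies 13.1 kcal/mol above the minimum at the product end of the path. The step carries a -52.5 kcal/mol reaction energy at B3LYP-D3(BJ)/def2-SVP in the gas phase, in electronic energy, between the minima at the two ends of the path.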